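What is the barrier of the step `[BH3-:7][NH3+:4].COC(C[C:1](C)=[O:9])OC>>[BH2:7][NH2:4].COC(C[C@H:1](C)[OH:9])OC`, and how does its number depend on the way it is counted?

As drawn, B7 carries H7 and is bonded to N4, which carries H4; B7 bears a formal negative charge and N4 a formal positive one. C1 is the carbonyl carbon, double-bonded to O9, and it bears a methyl group and a methylene group. That methylene group leads on to a carbon with two methoxy groups. The step drawn here, read from left to right, is a transfer of two hydrogens from an amine borane to a carbonyl group. H7-C1 and H4-O9 form, B7-H7 and H4-N4 break, and C1-O9 drops to a single bond.

The forecaster expected a barrier typical of an unactivated dialkyl ketone. It reasoned that the oxygens of the methoxy groups would pull only mildly on C1. The forecaster thought that the B7-H7 bond would have to stretch considerably before C1 gained much bonding. It thought the H4-N4 bond strong. The forecaster expected the conversion of the carbonyl group into a new carbon-hydrogen and oxygen-hydrogen pair to release energy. It reasoned that the boron-nitrogen side would cost little since that bond would gain double-bond character. The step as a whole should run clearly downhill.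

What follows is electronic energy at ωB97M-V/def2-TZVP on geometries from B3LYP-D3(BJ)/def2-SVP in the gas phase wherever nothing else is named, with each barrier counted from the separated molecules. The calculation finds a 7.1 kcal/mol barrier in electronic energy above the separated molecules at ωB97M-V/def2-TZVP//B3LYP-D3(BJ)/def2-SVP in the gas phase for this step. As for the height of that saddle point, the blind forecast of 24.0 kcal/mol for the barrier in electronic energy above the separated molecules at ωB97M-V/def2-TZVP//B3LYP-D3(BJ)/def2-SVP in the gas phase came out 16.9 kcal/mol too high.

Zero-point energy is the first correction. It brings a 6.3 kcal/mol barrier in electronic energy with zero-point energy above the separated molecules at ωB97M-V/def2-TZVP//B3LYP-D3(BJ)/def2-SVP in the gas phase. The enthalpy of activation is the heat content of the saddle point minus that of the starting molecules, with zero-point and thermal energy included at constant pressure. The saddle point then stands at a 5.2 kcal/mol barrier in enthalpy above the separated molecules at ωB97M-V/def2-TZVP//B3LYP-D3(BJ)/def2-SVP in the gas phase. Then comes a 17.6 kcal/mol barrier in free energy (harmonic, 1 atm) above the separated molecules at ωB97M-V/def2-TZVP//B3LYP-D3(BJ)/def2-SVP in the gas phase. A different treatment of the low modes yields an 18.2 kcal/mol barrier in free energy (low modes after Grimme, 1 atm) above the separated molecules at ωB97M-V/def2-TZVP//B3LYP-D3(BJ)/def2-SVP in the gas phase. The standard state is the last item on this list. Here the calculation arrives at a 15.7 kcal/mol barrier in free energy (harmonic, 1 M) above the separated molecules at ωB97M-V/def2-TZVP//B3LYP-D3(BJ)/def2-SVP in the gas phase and a 16.3 kcal/mol barrier in free energy (low modes after Grimme, 1 M) above the separated molecules at ωB97M-V/def2-TZVP//B3LYP-D3(BJ)/def2-SVP in the gas phase.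

The other starting point is the minimum that the two partners form at the reactant end of the path. That starting point carries a 17.6 kcal/mol barrier in electronic energy above the complex of the two partners at ωB97M-V/def2-TZVP//B3LYP-D3(BJ)/def2-SVP in the gas phase and a 16.8 kcal/mol barrier in free energy (low modes after Grimme, 1 M) above the complex of the two partners at ωB97M-V/def2-TZVP//B3LYP-D3(BJ)/def2-SVP in the gas phase. Counted from the complex of the two partners the barrier in electronic energy at B3LYP-D3(BJ)/def2-SVP in the gas phase is 13.8 kcal/mol higher than counted from the separated molecules. One caution: in a basis of this size each partner borrows the other's basis functions once the two are close, which lowers the complex and the transition state by a few kcal/mol against the separated molecules (basis-set superposition).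

The step leads to the two products, and the calculation closes the account with a reaction energy in electronic energy between the separate, relaxed molecules of the two sides at ωB97M-V/def2-TZVP//B3LYP-D3(BJ)/def2-SVP in the gas phase that comes to -20.9 kcal/mol. The blind forecast of -16.0 kcal/mol for the reaction energy in electronic energy between the separate, relaxed molecules of the two sides at ωB97M-V/def2-TZVP//B3LYP-D3(BJ)/def2-SVP in the gas phase came out 4.9 kcal/mol too high. The path itself ends with a reaction energy in electronic energy between the minima at the two ends of the path at ωB97M-V/def2-TZVP//B3LYP-D3(BJ)/def2-SVP in the gas phase that comes to -15.2 kcal/mol and a reaction energy in electronic energy between the minima at the two ends of the path at B3LYP-D3(BJ)/def2-SVP in the gas phase that comes to -13.7 kcal/mol.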